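`C1COC(/[CH:1]=[S+:7]/[O-:3])O1.CC(C)(C)[C:8]#[CH:6]`

C1-C6 and O3-C8 are the two bonds to make: the hydrogen-bearing carbon of the sulfur compound goes onto the hydrogen-bearing end of tert-butylacetylene, and the oxygen of the sulfur compound goes onto the end that carries the tert-butyl group. In the same step, C1-S7 drops to a single bond and C6-C8 goes from a triple bond to a double bond.

The sulfur compound is `C1COC(/[CH:1]=[S+:7]/[O-:3])O1`. C1 carries one hydrogen and is double-bonded to S7, and S7 carries O3. As drawn, S7 has a formal plus charge and O3 a formal minus charge. The other group on C1 is a dioxolane ring, attached through its carbon between the two ring oxygens, and it is drawn trans to O3 across the double bond. A dioxolane is a five-membered ring of two oxygens and three carbons.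

The other reactant is tert-butylacetylene, `CC(C)(C)[C:8]#[CH:6]`. Its triple bond joins C8, which carries the tert-butyl group, to C6, which carries a hydrogen.

In the transition state, the reacting atoms C1, C6, C8, O3 and S7 form a ring of five atoms.

The product is `CC(C)(C)[C:8]1=[CH:6][C@@H:1](C2OCCO2)[S:7][O:3]1`. Its new ring holds C8, C6, C1, S7 and O3, in that order. That ring has one sulfur, one oxygen and three carbons. C8 keeps the tert-butyl group and is bonded to O3, and C6 keeps its hydrogen. These two atoms are the alkene carbons of the ring. C1 keeps its hydrogen and the dioxolane ring, which now hangs from the new ring next to S7. C1 is a stereocentre in the product as drawn, and the drawn product carries no formal charges.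

44 reactions that we have computed ourselves make up a card of this reaction's class: each, as drawn, a 1,3-dipolar cycloaddition of a sulfine (a thiocarbonyl oxide) to an alkyne, each with a path that joins its two ends; all of them are computed here along the path that bonds the substituted carbon of the alkyne to the oxygen end of the dipole, and vary in the group trans to the oxygen on the thiocarbonyl S-oxide's hydrogen-bearing carbon and in the group on the triple bond; the same holds of this reaction, which is not one of them. Energies are electronic energies at ωB97M-V/def2-TZVP//B3LYP-D3(BJ)/def2-SVP in the gas phase; a barrier counts from the separated molecules. Eight of ten barriers of the card lie between 15.9 kcal/mol and 20.4 kcal/mol; the median, 17.9 kcal/mol, is the estimate for this reaction. As an estimate for a member left out, the median of the others has a mean absolute error of 1.3 kcal/mol; for 75% of the members it lies within two kcal/mol. For this reaction the calculation gives a barrier of 19.2 kcal/mol. That lies inside the span of the card's middle eight tenths. The estimate is 1.3 kcal/mol too low; this miss is about as large as the card's mean error, 1.3 kcal/mol. At the saddle point, for C1-C6 eight of ten of the card's reactions have 2.06 Å to 2.24 Å; their median, the estimate, is 2.10 Å, and the calculation gives 2.08 Å, 0.02 Å from it; for O3-C8 eight of ten of the card's reactions have 2.13 Å to 2.42 Å; their median, the estimate, is 2.36 Å, and the calculation gives 2.41 Å, 0.05 Å from it. Of the two forming bonds, estimate and calculation have the same one as the longer: O3-C8. The saddle point is early, judged by how far the bond changes have come.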